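Seeing the structures, the forecaster thought of a carbon that would shift from nitrogen to the oxygen next door. I write the step down before I do anything else: `NC(N)=[N+:7]([O-:6])[CH2:1]N>>NC(N)=[N:7][O:6][CH2:1]N`.

I read the reactant, `NC(N)=[N+:7]([O-:6])[CH2:1]N`. N7 carries a formal positive charge. It is bonded to O6, which carries the formal negative charge. It is also bonded to C1, a methylene carbon that bears an amino group. Its double bond goes to a carbon with two amino groups. Now the product, `NC(N)=[N:7][O:6][CH2:1]N`. C1 is bonded to O6, and no formal charges are drawn. The nitrogen-oxygen bond is drawn on both sides. Two bonds change. C1-N7 breaks. C1-O6 forms. The reacting atoms C1, N7 and O6 make a ring of three atoms at the transition state.

Now the forecast. The forecaster reasoned that the amino group on C1 would feed its lone pair into the carbon as its bond to nitrogen loosened. The migrating carbon should then behave like a stabilised cation between two heteroatoms. The forecaster argued that the two amino groups on the other carbon would push electron density toward N7, so the nitrogen left behind should be comfortable and the oxygen should stay nucleophilic. Both effects were expected to reduce the cost of a shift that the forecaster judged expensive in a ring of three atoms with poor overlap. The forecaster concluded that both partial bonds should be long and close to equal because the carbon would be so well stabilised. It reasoned that C1 would sit slightly closer to the nitrogen than to the oxygen. Breaking and making should then be in balance, and the forecaster pictured a central transition state.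

That is the forecast. I turn to the calculation, geometry before energy. At the saddle point the calculation gives 2.24 Å for C1-N7 and 2.26 Å for C1-O6 at the transition state. I need a definition before I go on: by bond order is meant the Wiberg bond order in the IAO basis, by charge the IAO charge, at B3LYP-D3(BJ)/def2-SVP on the data set's geometries. With that, the calculation gives C1-N7 with a bond order of 0.19 at the transition state and C1-O6 with a bond order of 0.22. On how far each has come: C1-N7 has made 79% of its change in bond order, and C1-O6 has made 19% of its change in bond order. At the transition state, C1-N7 is further along than C1-O6. By this measure breaking runs ahead of making, against the forecast that they would be in balance, though the two partial bonds are close to equal in length and bond order. For the pair, the two forming and breaking bonds have made 49% of their change in bond order on average at the transition state. I also want the charges on the three ring atoms. The calculation puts a charge of 0.04 e on C1, a charge of -0.23 e on N7 and a charge of -0.65 e on O6.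

Now the energies, and the convention comes with them: the level is B3LYP-D3/TZVP in the gas phase and the energies are given in electronic energy, unless something else is named; a barrier is counted from the reactant as the data set optimised it on its own. Bond orders and charges are ours, at B3LYP-D3(BJ)/def2-SVP on the geometries of the RGD1 data set; the energies are that set's own, at B3LYP-D3/TZVP; the set assigned the saddle point to this reaction with a trained classifier, and it reports no path followed from it at a DFT level. The data set lists this step in the opposite direction: the side told here as the reactant is the one that it lists as the product, and the barrier told here is counted from the data set's own energies of the saddle point and of that side.

How high is the climb? The calculation gives a barrier of 45.8 kcal/mol in electronic energy at B3LYP-D3/TZVP in the gas phase (above the reactant as the data set optimised it on its own). What separates the two sides? The calculation gives a -12.6 kcal/mol reaction energy in electronic energy at B3LYP-D3/TZVP in the gas phase (between the molecules of the two sides, each as the data set optimised it on its own). And the way back? The calculation gives a reverse barrier of 58.4 kcal/mol in electronic energy at B3LYP-D3/TZVP in the gas phase (above the product as the data set optimised it on its own).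

I go through the verdicts one at a time. On the breaking bond: the blind forecast of 1.98 Å for C1-N7 at the transition state was 0.26 Å too short. On the forming bond: the forecast of 2.03 Å for C1-O6 was 0.23 Å too short. On the place of the saddle point: the blind forecast that the transition state would be central holds: the saddle point is central. On the barrier: the blind forecast of 32.0 kcal/mol for the barrier in electronic energy at B3LYP-D3/TZVP in the gas phase (above the reactant as the data set optimised it on its own) was 13.8 kcal/mol too low.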